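The question is which bonds change in the step `C[N:8]=[C:6]=O.C[NH:9][CH:2]=O>>C[N:8]([C:6](=O)[NH:9]C)[CH:2]=O`, and what its barrier comes to. In `C[N:8]=[C:6]=O`, methyl isocyanate, N8 carries a methyl group and a double bond to C6, and C6 carries a further double bond, to oxygen. In `C[NH:9][CH:2]=O`, a formamide with a methyl group on nitrogen, N9 carries that methyl group and a hydrogen, and its third bond goes to C2, the carbon of the formyl group, which bears a hydrogen and a double bond to oxygen. What is called its class here: steps of two public data sets, computed anew, whose bonds form, break and change in order between the same elements and in the same pattern as this one's.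

Four atoms react: N9 and C2 from the formamide, N8 and C6 from the isocyanate. Two bonds must form and one must break. N9-C2 breaks, which takes the formyl group off N9. The new bond N9-C6 joins the formamide nitrogen to the isocyanate carbon, and the new bond N8-C2 joins the isocyanate nitrogen to the formyl carbon. N8-C6 drops to a single bond. At the saddle point N9, C6, N8 and C2 form a ring of four atoms. The double bonds from C2 and from C6 to their oxygens are drawn on both sides of the reaction, and the hydrogen on C2 stays on that carbon. In the product `C[NH:9][C:6](=O)[N:8](C)[CH:2]=O`, N8 now bears three carbons: its methyl group, C6 and the formyl carbon C2. C6 is a carbonyl carbon joined to two nitrogens, and N9 has kept its methyl group and its hydrogen, with C6 in the place of C2.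

Gas phase, electronic energies, barriers from the separated molecules; the geometries come from B3LYP-D3(BJ)/def2-SVP. Between M06-2X/def2-TZVP and ωB97M-V/def2-TZVP this step's barrier moves by -1.5 kcal/mol: from 27.6 kcal/mol to 26.1 kcal/mol. Among the 106 steps of its class computed alike the median move is -0.8 kcal/mol; between -1.7 kcal/mol and 0.0 kcal/mol lie eight of ten: this step lies inside that span. In eight of ten or more of these steps the class's median, added to the barrier at M06-2X/def2-TZVP, gave the barrier at ωB97M-V/def2-TZVP to within 0.9 kcal/mol: on a next step of the class computed alike allow for that much. For this step too the sum came within the allowance: 26.8 kcal/mol, 0.7 kcal/mol from its barrier at ωB97M-V/def2-TZVP; taken as it is, the barrier at M06-2X/def2-TZVP misses that at ωB97M-V/def2-TZVP by 1.5 kcal/mol; this step is one of the 106 steps counted.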